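`C[B:9](C)[C@@H:4]1[CH:6]=[CH:2][CH:1]=[C:5]1C(F)(F)F>>C[B:9](C)[C@H:6]1[CH:4]=[C:5](C(F)(F)F)[CH:1]=[CH:2]1`

`C[B:9](C)[C@H:4]1[CH:6]=[CH:2][CH:1]=[C:5]1C1CC1>>C[B:9](C)[C@@H:6]1[CH:4]=[C:5](C2CC2)[CH:1]=[CH:2]1`

As drawn, from left to right, either reaction is a [1,5]-sigmatropic shift of a boryl group around a cyclopentadiene ring.

The single change between the two structures is the group on C5: a trifluoromethyl group in the trifluoromethyl member, a cyclopropyl group in the cyclopropyl member. Each reactant is a cyclopentadiene, a five-membered carbon ring with two double bonds and one saturated ring carbon. That saturated carbon is C4, which bears one hydrogen and the boron atom B9, and B9 also carries two methyl groups. Reading round the ring from C4, the atoms are C6, C2, C1 and C5. In both members B9-C6 forms and B9-C4 breaks, so the dimethylboryl group passes from C4 to its ring neighbour C6. In the same step, C6-C2 drops to a single bond and C1-C5 drops to a single bond; C4-C5 rises to a double bond and C2-C1 rises to a double bond. The varied group stands on C5, next to C4, the carbon that gives up boron, and C4 separates C5 from C6, the carbon that receives it. Each product is a cyclopentadiene isomer of its reactant, with C6 as the saturated carbon bearing hydrogen and boron, and with the varied group on C5, now a member of the C4-C5 double bond.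

Two barriers that lie 1.0 kcal/mol or less apart count as too close to call; both members' barriers are counted from the reactant at its lowest located minimum; the barriers are given in electronic energy, in the gas phase; the geometries come from B3LYP-D3(BJ)/def2-SVP for both levels. The trifluoromethyl member comes to a barrier of 6.6 kcal/mol at B3LYP-D3(BJ)/def2-SVP, the cyclopropyl member to one of 3.6 kcal/mol; between the two lies a gap of 3.0 kcal/mol, the cyclopropyl member being the lower. The barriers at B3LYP-D3(BJ)/def2-TZVP are 7.0 kcal/mol for the trifluoromethyl member and 4.3 kcal/mol for the cyclopropyl member, a gap of 2.7 kcal/mol with the cyclopropyl member as the lower. The trifluoromethyl member's barrier moves by +0.4 kcal/mol from B3LYP-D3(BJ)/def2-SVP to B3LYP-D3(BJ)/def2-TZVP, the cyclopropyl member's by +0.7 kcal/mol; the gap, the cyclopropyl member's barrier less the trifluoromethyl member's, goes from -3.0 kcal/mol to -2.7 kcal/mol: a move of 0.3 kcal/mol. For the 71 pairs counted in this class, which 53 reactions make up, by size, the median move is 0.8 kcal/mol for a barrier and 0.2 kcal/mol for a gap, and eight gaps of ten move by 0.5 kcal/mol or less; among the 45 pairs with a called gap at B3LYP-D3(BJ)/def2-SVP the order is the same at B3LYP-D3(BJ)/def2-TZVP for 38, the other way round for none and too close to call for 7; this pair is one of those counted. With a further pair of the class in view, what the gap is at B3LYP-D3(BJ)/def2-SVP serves as the estimate at B3LYP-D3(BJ)/def2-TZVP, and eight of ten stay within 0.5 kcal/mol of that; against a gap's 0.2 kcal/mol, a barrier's own median move is 0.8 kcal/mol: twice as much or more; none of these numbers says how accurate either level is. Worked on this pair: a move of 0.3 kcal/mol, within the allowance of 0.5 kcal/mol; the order of the two holds, with the cyclopropyl member the lower at B3LYP-D3(BJ)/def2-SVP as at B3LYP-D3(BJ)/def2-TZVP.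

How often such an estimate holds was counted on some computed cases of the class; for further cases it may hold less often.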